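Question: which bonds have to be made and broken between the labelled atoms in `COc1cccc([C:4]2=[C:6](C(F)(F)F)[CH2:3][N:2]=[N:9][CH2:8]2)c1>>COc1cccc([C:4]([C:6](C(F)(F)F)=[CH2:3])=[CH2:8])c1.[N:2]#[N:9]`, what barrier does this step have in two kinds of calculation, and where does it stand among its like?

The step drawn here, read from left to right, is a retro-Diels-Alder loss of dinitrogen from a 3,6-dihydropyridazine to a diene.

C3-N2 and C8-N9 have to break. These are the two single bonds that tie the nitrogen pair to the carbon part of the ring. No bond joins two atoms that were unconnected in the reactant: what is made is bond order on links already present. C3-C6 rises to a double bond, C4-C8 rises to a double bond, and N9-N2 rises to a triple bond. C6-C4 drops to a single bond.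

The reactant is a neutral six-membered ring, read around as C4, C6, C3, N2, N9, C8 and back to C4. It holds two double bonds on opposite sides, C6-C4 and N9-N2. The methylene carbons C3 and C8 stand between them, each with two hydrogens and one nitrogen neighbour. C6 bears the trifluoromethyl group. C4 bears a meta-methoxyphenyl group, attached through an aryl ring carbon. Neither nitrogen carries a substituent, and neither methylene carbon carries anything beyond its hydrogens. No bond of the aryl ring, the methoxy group or the trifluoromethyl group is among those that change.

The ring is gone in the products. Dinitrogen leaves as a molecule of its own, and the open-chain diene has C3 and C8 as methylene ends, doubly bonded to C6 and C4, with the trifluoromethyl and aryl groups on its two inner carbons.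

Both barriers are electronic energies in the gas phase, counted from the reactant at its lowest located minimum, on geometries from B3LYP-D3(BJ)/def2-SVP. Between M06-2X/def2-TZVP and ωB97M-V/def2-TZVP this step's barrier moves by +1.2 kcal/mol: from 12.2 kcal/mol to 13.4 kcal/mol. That move has a median of +1.1 kcal/mol in its class (326 steps computed alike) and runs from +0.9 kcal/mol to +1.5 kcal/mol in eight of ten: this step lies inside that span. A next step of this class computed alike: its barrier at M06-2X/def2-TZVP plus the class's median, give or take 0.4 kcal/mol, is what to expect at ωB97M-V/def2-TZVP: it held in eight of ten or more of these steps. Held against this step: the sum, 13.3 kcal/mol, lies 0.1 kcal/mol from the barrier at ωB97M-V/def2-TZVP, 13.4 kcal/mol: inside the allowance.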